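We start with the ring of five reacting atoms at the saddle point of `CC[N+:8](=[CH2:7])[O-:4].C/[CH:1]=[CH:2]/CO>>CC[N:8]1[CH2:7][C@@H:2](CO)[C@H:1](C)[O:4]1`: C7, N8, O4, C1 and C2, in that order around the ring. On the left, C7 is a methylene end double-bonded to N8, N8 carries the ethyl group and a formal positive charge, and O4 carries a formal negative charge. In the other molecule, C1 bears the methyl group, C2 bears the hydroxymethyl group, and a double bond joins the two. The step drawn here, read from left to right, is a 1,3-dipolar cycloaddition of a nitrone to an alkene. Two bonds form, C7-C2 and O4-C1. C7-N8 drops to a single bond, and C2-C1 drops to a single bond. The saddle point is exo, with the methyl group as the reference.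

The saddle point and the minima on both sides were optimised at B3LYP-D3(BJ)/def2-SVP, and each other level on the board is a single point on those geometries. Two questions now stand in front of us. How high is the saddle point above the separated molecules? And how far does that number differ from level to level?

We fix the convention now: read every energy as electronic energy at B3LYP-D3(BJ)/def2-SVP in the gas phase unless the sentence names something else, and every barrier as measured from the separated molecules. Starting from the optimised structures, the calculation gives a barrier above the separated molecules, in electronic energy at B3LYP-D3(BJ)/def2-SVP in the gas phase that comes to 6.2 kcal/mol. The whole step comes out with a reaction energy between the separate, relaxed molecules of the two sides, in electronic energy at B3LYP-D3(BJ)/def2-SVP in the gas phase that comes to -36.2 kcal/mol.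

We take the levels one name at a time, and B3LYP-D3(BJ)/def2-TZVP is next on the board. On those same geometries we write down a barrier above the separated molecules, in electronic energy at B3LYP-D3(BJ)/def2-TZVP//B3LYP-D3(BJ)/def2-SVP in the gas phase that comes to 11.5 kcal/mol. For the whole step the board gets a reaction energy between the separate, relaxed molecules of the two sides, in electronic energy at B3LYP-D3(BJ)/def2-TZVP//B3LYP-D3(BJ)/def2-SVP in the gas phase that comes to -28.1 kcal/mol. Set against B3LYP-D3(BJ)/def2-SVP, B3LYP-D3(BJ)/def2-TZVP//B3LYP-D3(BJ)/def2-SVP raises the barrier, counted from the separated molecules, by 5.3 kcal/mol, both in electronic energy in the gas phase.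

Then we turn to ωB97X-D/def2-SVP, which shares its basis set with the level of the optimisation. Here we find a barrier above the separated molecules, in electronic energy at ωB97X-D/def2-SVP//B3LYP-D3(BJ)/def2-SVP in the gas phase that comes to 8.6 kcal/mol. The step as a whole stands at a reaction energy between the separate, relaxed molecules of the two sides, in electronic energy at ωB97X-D/def2-SVP//B3LYP-D3(BJ)/def2-SVP in the gas phase that comes to -42.5 kcal/mol. Set against B3LYP-D3(BJ)/def2-SVP, ωB97X-D/def2-SVP//B3LYP-D3(BJ)/def2-SVP raises the barrier, counted from the separated molecules, by 2.4 kcal/mol, both in electronic energy in the gas phase.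

The remaining entry is ωB97X-D/6-311+G(d,p), with a basis set of its own. On the same geometries we arrive at a barrier above the separated molecules, in electronic energy at ωB97X-D/6-311+G(d,p)//B3LYP-D3(BJ)/def2-SVP in the gas phase that comes to 11.5 kcal/mol. Beside it we put a reaction energy between the separate, relaxed molecules of the two sides, in electronic energy at ωB97X-D/6-311+G(d,p)//B3LYP-D3(BJ)/def2-SVP in the gas phase that comes to -37.0 kcal/mol. Set against B3LYP-D3(BJ)/def2-SVP, ωB97X-D/6-311+G(d,p)//B3LYP-D3(BJ)/def2-SVP raises the barrier, counted from the separated molecules, by 5.3 kcal/mol, both in electronic energy in the gas phase.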